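The forecaster's first thought was that a five-membered ring would collapse into a three-membered one. I write the reactant down to follow it: `[H]/N=[C:5]1/[N:2]=[CH:3]C/[C:8]1=N\[H]`. The ring runs C5, N2, C3, a methylene carbon, C8, and back to C5. C5 and C8 are neighbours, and each carries an exocyclic imine group. The product is `[H]/N=[C:8]1\C[CH:3]1[N:2]=[C:5]=N`. I check the bonds. C5-C8 breaks. C8-C3 forms. That leaves C8, C3 and the methylene carbon as the small ring. C5 leaves the ring and stays attached to N2 and to its own exocyclic nitrogen. The reacting atoms C8, C5, N2 and C3 form a ring of four atoms at the transition state.

Now the reasoning from the structures alone. The forecaster pictured C8 moving from C5 to C3 across the bridging nitrogen N2. It reasoned that the imine group on C8 could take up only some of the character building on the migrating carbon. The forecaster judged that the cumulated chain formed at C5 would lend some driving force. It thought that the small ring with its exocyclic double bond would be costly, and that the conjugated five-membered ring would be given up. The forecaster concluded that the step should cost energy overall. From that it inferred that the transition state should look like the product. The new bond was expected to be the tighter contact of the two, and the old bond was expected to be clearly stretched. The forecaster argued that the orbitals of such a migration would be poorly suited to each other, so the barrier should lie above that of ordinary pericyclic rearrangements.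

I turn to the calculation and start with geometry. One fact on the path comes ahead of the distances: the path has a single stage. I take the forming bond, for which the optimised saddle point has a C8-C3 distance of 1.86 Å at the transition state. The forecast of 1.95 Å for C8-C3 was 0.09 Å too long, which counts as a hit. Next the breaking bond. In the same structure I find a C5-C8 distance of 2.05 Å. On that distance, the forecast of 2.15 Å for C5-C8 was 0.10 Å too long, which counts as a hit.

How far have the bonds changed? I fix the conventions: the charges are IAO charges and the bond orders are of Wiberg's kind, in the IAO basis, at B3LYP-D3(BJ)/def2-SVP. For the forming bond, C8-C3 has covered 53% of the way to its product bond order at the transition state. For the breaking bond, C5-C8 has covered 66% of the way to its product bond order. Across the pair, the two forming and breaking bonds have made 60% of their change in bond order on average. As for where the saddle point sits, the blind forecast that the transition state would be late does not hold: this is a central transition state.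

Only the height remains. The energy convention is this: barriers are counted from the minimum at the reactant end of the path; unless something else is named they are given in electronic energy, in the gas phase, at M06-2X/def2-TZVP//B3LYP-D3(BJ)/def2-SVP. I check the end points, and the computed path has a reaction energy of 32.3 kcal/mol in electronic energy between the minima at the two ends of the path at M06-2X/def2-TZVP//B3LYP-D3(BJ)/def2-SVP in the gas phase. Then the climb itself, which comes out as a barrier of 91.0 kcal/mol in electronic energy above the minimum at the reactant end of the path at M06-2X/def2-TZVP//B3LYP-D3(BJ)/def2-SVP in the gas phase. The blind forecast of 50.0 kcal/mol for the barrier in electronic energy above the minimum at the reactant end of the path at M06-2X/def2-TZVP//B3LYP-D3(BJ)/def2-SVP in the gas phase was 41.0 kcal/mol too low.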